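Look at what sits on the reacting atoms in `O=[C:8]=[CH:7]F.FC(F)(F)[CH:2]=[O:1]>>O=[C:8]1[C@@H:7](F)[C@@H:2](C(F)(F)F)[O:1]1`: C7 carries a fluorine and a hydrogen, and C2 carries a trifluoromethyl group and a hydrogen. The step drawn here, read from left to right, is a [2+2] cycloaddition of a ketene with a carbonyl compound to a beta-lactone.

What do you have on the left? The ketene `O=[C:8]=[CH:7]F` has C8 at its centre, doubly bonded to C7 on one side and to an oxygen on the other. Its partner `[O:1]=[CH:2]C(F)(F)F` is an aldehyde, with C2 doubly bonded to O1. And on the right? The product `O=[C:8]1[O:1][C@H:2](C(F)(F)F)[C@@H:7]1F` is a single molecule, built on a four-membered ring of C8, C7, C2 and O1.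

Which bonds are new? You draw two. C7-C2 forms between the carbon bearing the fluorine and the carbon bearing the trifluoromethyl group, and C8-O1 forms between the central carbon of the ketene and the aldehyde oxygen. Which bonds are gone? The two double bonds: C7-C8 drops to a single bond, and C2-O1 drops to a single bond. What do you find at the new ring atoms? C8 is a carbonyl carbon, with its doubly bonded oxygen outside the ring. C7 and C2 are stereocentres, and the drawing gives each a defined configuration.

One set of geometries, optimised at B3LYP-D3(BJ)/def2-SVP, serves both levels; all energies are electronic energies in the gas phase; each reaction energy is taken between the separate, relaxed molecules of the two sides. This step's reaction energy reads -47.2 kcal/mol at M06-2X/def2-TZVP and -48.0 kcal/mol at ωB97M-V/def2-TZVP; the shift is -0.8 kcal/mol. In this class, with 383 steps counted, the median shift is -1.7 kcal/mol and eight of ten fall between -2.2 kcal/mol and -1.2 kcal/mol; among those counted, this step lies over that span. With a further step of this class in hand, take 1.7 kcal/mol off its reaction energy at M06-2X/def2-TZVP to estimate the one at ωB97M-V/def2-TZVP, with a margin of 0.5 kcal/mol, as far as that span reaches from the median; the margin tells how well the one level can stand in for the other in this class, not how accurate either is. Worked on this step, -47.2 kcal/mol less 1.7 kcal/mol makes -48.9 kcal/mol; the value computed at ωB97M-V/def2-TZVP is -48.0 kcal/mol; 0.9 kcal/mol apart, outside the margin.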